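When the ring of `COc1ccc([C:4]2=[CH:6][C@H:9](C)[S:8](=O)(=O)[CH2:1]2)cc1` gives up sulfur dioxide, which geometry of the new double bond at C9 comes with the lower barrier, Z or E? The ring as drawn has five members: C1, C4, C6, C9 and S8. S8 carries two oxygens and links C1, a methylene carbon, to C9, a carbon with one hydrogen and a methyl group. C6-C4 is the one carbon-carbon double bond of the ring, and C4 also bears an aryl ring with a methoxy group para to the point of attachment. The aryl ring and its methoxy group stand outside every bond change. Two bonds break, C9-S8 and C1-S8, and S8 leaves with both oxygens. What leaves is `O=S=O`. In the same step C9-C6 rises to a double bond, C4-C1 rises to a double bond, and C6-C4 drops to a single bond.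

The fork lies in no bond at all: the two paths share this list of changes and go by the name of the alkene at C9-C6. The Z-alkene path is `COc1ccc([C:4]2=[CH:6][C@H:9](C)[S:8](=O)(=O)[CH2:1]2)cc1>>COc1ccc([C:4](/[CH:6]=[CH:9]\C)=[CH2:1])cc1.O=[S:8]=O`, the E-alkene path `COc1ccc([C:4]2=[CH:6][C@H:9](C)[S:8](=O)(=O)[CH2:1]2)cc1>>COc1ccc([C:4](/[CH:6]=[CH:9]/C)=[CH2:1])cc1.O=[S:8]=O`. Their organic products are `C=C(/C=C\C)c1ccc(OC)cc1` and `C=C(/C=C/C)c1ccc(OC)cc1`, which differ only in the Z or E geometry at that bond. Three things are open. How far has each carbon-sulfur bond gone at each transition state? How high does each transition state stand above the ring? What differs between the two transition states, beyond the name of the alkene?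

Of the two bonds to S8, which has come further at each transition state? The charges are IAO charges and the bond orders are of Wiberg's kind, in the IAO basis, at B3LYP-D3(BJ)/def2-SVP. Take the Z-alkene path. C9-S8 is further along than C1-S8 at the Z-alkene transition state. Now the E-alkene path, with the same two bonds to S8. At the E-alkene transition state, C9-S8 is further along than C1-S8. Where do the saddle points stand between the ring and the products? The transition state is central in both paths.

Next comes the height of each saddle point above the ring, and with it the first energies of this account. Unless something else is named, an energy here is an electronic energy at ωB97M-V/def2-TZVP on geometries from B3LYP-D3(BJ)/def2-SVP in the gas phase, and a barrier is counted from the reactant at its lowest located minimum. Both paths begin at the one structure, `COc1ccc(C2=C[C@H](C)S(=O)(=O)C2)cc1`. Going from the Z-alkene path to the E-alkene path lowers the barrier in electronic energy above the reactant at its lowest located minimum at ωB97M-V/def2-TZVP//B3LYP-D3(BJ)/def2-SVP in the gas phase by 6.1 kcal/mol, from 38.6 kcal/mol to 32.5 kcal/mol. The E-alkene path is favoured over the Z-alkene path, of the paths computed.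

What sets the two saddle points apart? Start with the bond to the methylene carbon. The share of its change in bond order that C1-S8 has made at the Z-alkene transition state, 42%, is larger than that at the E-alkene transition state, 35%. Then comes the sulfur atom on its way out of the ring. The charge on S8 at the Z-alkene transition state, 1.49 e, is more negative than that at the E-alkene transition state, 1.52 e. The remaining quantities at the two saddle points need one sentence. The two paths are about the same in the share of its change in bond order that C9-S8 has made, the charge on C9 and the charge on C1, all at the transition state. How do the separated products of each path stand against the ring? The reaction energy in electronic energy between the separate, relaxed molecules of the two sides at ωB97M-V/def2-TZVP//B3LYP-D3(BJ)/def2-SVP in the gas phase on the Z-alkene path, 21.2 kcal/mol, is higher than that on the E-alkene path, 18.9 kcal/mol. For comparison with the gap above, the barrier in electronic energy above the reactant at its lowest located minimum at B3LYP-D3(BJ)/def2-SVP in the gas phase on the E-alkene path, 19.6 kcal/mol, is lower than that on the Z-alkene path, 24.0 kcal/mol.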